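The forecaster could see the two structures, the bonds that change, the level and the medium, and it could see no number from the calculation. The step as drawn is `O=c1o[cH:4][cH:3][cH:5][cH:1]1.CC(=O)N[C:8](C)=[CH2:9]>>CC(=O)N[C@@:8]1(C)[C@@H:1]2C(=O)O[C@@H:4]([CH:3]=[CH:5]2)[CH2:9]1`. The step drawn here, read from left to right, is a Diels-Alder reaction of a 2-pyrone with an alkene. Partner A is `O=c1[cH:1][cH:5][cH:3][cH:4]o1`, which bears C1, C3, C4 and C5, and partner B is `[CH2:9]=[C:8](C)NC(C)=O`, which bears C8 and C9.

Read off the drawing, the ring of partner A has six atoms: the carbonyl carbon, the ring oxygen, then C4, C3, C5 and C1 in turn. C4 sits next to the ring oxygen, and C1 sits next to the carbonyl carbon. In partner B, C8 carries a methyl group and the acetamide nitrogen, and C9 is the methylene end. Two bonds form, C1-C8 and C4-C9, so a new two-carbon bridge spans the old ring from C1 to C4. C5-C3 rises to a double bond. C8-C9 drops to a single bond.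

The forecaster reasoned that the ester carbonyl would pull density out of the ring. It reasoned that the nitrogen would push density onto C9. It expected C9 to be the eager end of partner B, reaching for C4 beside the ring oxygen. The forecaster argued that C8 would be slow to bond because it would be the less nucleophilic end and would carry both the methyl and the acetamide group. It expected C4-C9 to be short at the saddle point and C1-C8 to be long. The forecaster thought that bending the pyrone ring would cost energy and that the substituents on C8 would hinder the approach. It reasoned that the good pairing of the partners and the help of the nitrogen at C8 would pay back part of that cost. The forecaster guessed a figure for the barrier from that balance. The forecaster judged that the transition state would be central, because one bond would be advanced while the other would have hardly started.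

The calculation locates a saddle point with a single imaginary frequency of 424i cm-1. Take the bond at the oxygen end of the diene: the optimised structure has C4-C9 at 1.86 Å at the transition state. The forecast of 2.05 Å for C4-C9 came out 0.19 Å too long. At the carbonyl end stands C1-C8 at 2.88 Å. The forecast of 2.62 Å for C1-C8 came out 0.26 Å too short. The closed ring has C4-C9 at 1.54 Å at the product end of the path and C1-C8 at 1.58 Å.

How far has each bond come by the saddle point? Charges are IAO charges and bond orders are Wiberg bond orders in the IAO basis, at B3LYP-D3(BJ)/def2-SVP. The new bonds appear as C4-C9 with a bond order of 0.58 at the transition state and C1-C8 with a bond order of 0.16. Around the old ring the structure has C5-C3 with a bond order of 1.49, C1-C5 with a bond order of 1.40 and C3-C4 with a bond order of 1.23. The alkene link of partner B stands with C8-C9 with a bond order of 1.33. C4-C9 has made 59% of its change in bond order, and C1-C8 has made 18% of its change in bond order. The two forming bonds have made 38% of their change in bond order on average. Of the stretching of the two forming bonds in the imaginary mode, C4-C9 makes up 87%. The computed structure has a synchronicity of 0.46 at the transition state. The blind forecast that the transition state would be central does not hold: the saddle point is early.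

What remains is the height of the climb. Energies are given in free energy (low modes after Grimme, 1 atm) at ωB97M-V/def2-TZVP//B3LYP-D3(BJ)/def2-SVP in the gas phase, unless something else is named, and a barrier is counted from the complex of the two partners. The step as a whole comes with a -9.8 kcal/mol reaction energy in free energy (low modes after Grimme, 1 atm) between the minima at the two ends of the path at ωB97M-V/def2-TZVP//B3LYP-D3(BJ)/def2-SVP in the gas phase. The barrier in free energy (low modes after Grimme, 1 atm) above the complex of the two partners in the gas phase, always with the saddle point and the minima on both sides as optimised at B3LYP-D3(BJ)/def2-SVP, comes to 28.7 kcal/mol at B3LYP-D3(BJ)/def2-SVP, 32.2 kcal/mol at M06-2X/def2-TZVP, 31.9 kcal/mol at ωB97X-D/6-311+G(d,p), 30.8 kcal/mol at ωB97X-D/def2-SVP and 33.1 kcal/mol at ωB97M-V/def2-TZVP. The blind forecast of 23.0 kcal/mol for the barrier in free energy (low modes after Grimme, 1 atm) above the complex of the two partners at ωB97M-V/def2-TZVP//B3LYP-D3(BJ)/def2-SVP in the gas phase came out 10.1 kcal/mol too low.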